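`C1COC(/[CH:4]=[CH:1]/[CH2:8][B:5]2OCCO2)O1>>C1COC([C@@H:4]([CH:1]=[CH2:8])[B:5]2OCCO2)O1`

`Brc1ccc(/[CH:4]=[CH:1]/[CH2:8][B:5]2OCCO2)cc1>>Brc1ccc([C@H:4]([CH:1]=[CH2:8])[B:5]2OCCO2)cc1`

The two reactions shown share their class: either one, taken from left to right as drawn, is a 1,3-borotropic shift of an allylboron compound.

Same in the 1,3-dioxolan-2-yl member and the 4-bromophenyl member: a chain of three carbons, C8, C1 and C4, and boron B5, which belongs to a five-membered ring with two oxygens and two carbons.

The left-hand side of each member is an open-chain allylboron compound. B5 is bonded to C8, a methylene carbon; C8 is singly bonded to C1; C1 is doubly bonded to C4. The right-hand side is an isomer of it, with B5 on C4 and a methylene end at C8, and C4 is drawn there as a stereocentre.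

The bond changes are the same for both members. B5-C4 forms. B5-C8 breaks. C1-C4 drops to a single bond. C8-C1 rises to a double bond.

The one group that is changed stands on C4. In the 1,3-dioxolan-2-yl member it is a five-membered ring of two oxygens and three carbons, attached through the ring carbon between the two oxygens. In the 4-bromophenyl member it is a benzene ring with bromine para to the point of attachment.

On both sides of both members this group is bonded directly to C4, an atom whose bonds change: on the left-hand side C4 is the doubly bonded chain end, on the right-hand side it is the carbon bearing B5. C1 is next to that carbon, and C8 is one atom further off.

One definition serves both members: right-hand side less left-hand side, taken between the reactant and the product, each at its lowest located minimum; two reaction energies within 1.0 kcal/mol of each other are too close to call; otherwise the more negative one is named as the lower; structures are not part of the comparison: reactants and products are those of B3LYP-D3(BJ)/def2-SVP, and so are the harmonic frequencies; the four reaction energies are computed at B3LYP-D3(BJ)/def2-SVP for the gas phase; each free energy is that of ideal gases at 1 atm and 298.15 K.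

The 1,3-dioxolan-2-yl member's reaction energy in electronic energy amounts to -0.9 kcal/mol, the 4-bromophenyl member's to 6.1 kcal/mol; the two differ by 7.0 kcal/mol, with the 1,3-dioxolan-2-yl member the lower.

In free energy, 1.1 kcal/mol is computed as the reaction energy of the 1,3-dioxolan-2-yl member, 5.7 kcal/mol as that of the 4-bromophenyl member; the two differ by 4.6 kcal/mol, with the 1,3-dioxolan-2-yl member the lower.

On paper, the 4-bromophenyl member's reaction forwards and the 1,3-dioxolan-2-yl member's backwards add up to an exchange, whose energy is the 4-bromophenyl member's reaction energy less the 1,3-dioxolan-2-yl member's.

As the kind of energy changes, the 1,3-dioxolan-2-yl member's reaction energy shifts by +2.0 kcal/mol, the 4-bromophenyl member's by -0.4 kcal/mol; the difference between the two changes by 2.4 kcal/mol, from +7.0 kcal/mol to +4.6 kcal/mol.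

From 89 reactions of this class 88 pairs were formed and counted: by size, reaction energies shift by 0.7 kcal/mol in the median and differences change by 1.5 kcal/mol; eight in ten differences change by no more than 2.0 kcal/mol; ranking is possible in electronic energy for 69 pairs: in free energy the ranking comes out the same in 63, opposite in none, too close to call in 6; this pair is part of that count.

Looking ahead to the next pair of this class, the difference in free energy can be put equal to the one in electronic energy, a rule that is off by 2.0 kcal/mol or less eight times out of ten; in 63 of the 69 ranked pairs the lower member stays the same; single reaction energies are shifted no more than differences in this class: 0.7 kcal/mol against 1.5 kcal/mol in the median; whether the harmonic treatment is right in itself, these counts do not say.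

Held against that rule, this pair's difference changes by 2.4 kcal/mol, outside the rule's 2.0 kcal/mol; and the 1,3-dioxolan-2-yl member keeps the lower reaction energy from electronic energy to free energy.

How often such an estimate holds was counted on some computed cases of the class; for further cases it may hold less often.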